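Start with the groups on the drawing: in `CC(C)[C:6](C)=[C:2]=O.CC(F)=[C:4]=[O:5]>>C/C(F)=[C:4]1/[C@:6](C)(C(C)C)[C:2](=O)[O:5]1`, C6 carries a methyl and an isopropyl group and is double-bonded to C2, which holds a terminal oxygen, while C4 is double-bonded to O5 and to a carbon bearing a methyl group and a fluorine. As drawn, from left to right, this step is a [2+2] cycloaddition of two ketenes to a 4-alkylidene beta-lactone (the diketene type). The bond C6-C4 forms and the bond C2-O5 forms. C6-C2 drops to a single bond, and C4-O5 drops to a single bond. The product holds a four-membered ring.

The forecaster pictured C6 attacking C4. It expected the fluorine near C4 to help that attack. It expected both partners to pay for lost cumulene conjugation. It expected a further cost from C6 ending up with four carbon substituents, one of them an isopropyl group. The forecaster assumed that a polar transition state should get no support from its surroundings. The forecaster reasoned that these costs should raise the barrier. For the overall energy, the forecaster reasoned that trading two pi bonds for two sigma bonds should release energy. It expected the four-membered lactone ring and the quaternary C6 to limit that gain.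

Barriers are counted from the separated molecules; unless something else is named they are given in electronic energy, in the gas phase, at ωB97M-V/def2-TZVP//B3LYP-D3(BJ)/def2-SVP. The calculation arrives at a barrier in electronic energy above the separated molecules at ωB97M-V/def2-TZVP//B3LYP-D3(BJ)/def2-SVP in the gas phase that comes to 6.2 kcal/mol. The blind forecast of 27.0 kcal/mol for the barrier in electronic energy above the separated molecules at ωB97M-V/def2-TZVP//B3LYP-D3(BJ)/def2-SVP in the gas phase lies 20.8 kcal/mol over the calculated value.

The same saddle point can be quoted in other kinds of energy. The first correction brings a barrier in electronic energy with zero-point energy above the separated molecules at ωB97M-V/def2-TZVP//B3LYP-D3(BJ)/def2-SVP in the gas phase that comes to 7.5 kcal/mol. Enthalpy is next, as a barrier in enthalpy above the separated molecules at ωB97M-V/def2-TZVP//B3LYP-D3(BJ)/def2-SVP in the gas phase that comes to 6.7 kcal/mol. The step to free energy gives a barrier in free energy (harmonic, 1 atm) above the separated molecules at ωB97M-V/def2-TZVP//B3LYP-D3(BJ)/def2-SVP in the gas phase that comes to 21.7 kcal/mol. Grimme's treatment of low modes gives each vibration an entropy between that of a harmonic oscillator and that of a free rotor, closer to the rotor the softer the vibration, while zero-point energy and enthalpy stay harmonic. That treatment yields a barrier in free energy (low modes after Grimme, 1 atm) above the separated molecules at ωB97M-V/def2-TZVP//B3LYP-D3(BJ)/def2-SVP in the gas phase that comes to 21.8 kcal/mol. A change of standard state leads to a barrier in free energy (harmonic, 1 M) above the separated molecules at ωB97M-V/def2-TZVP//B3LYP-D3(BJ)/def2-SVP in the gas phase that comes to 19.8 kcal/mol. The Grimme treatment on that standard state leads to a barrier in free energy (low modes after Grimme, 1 M) above the separated molecules at ωB97M-V/def2-TZVP//B3LYP-D3(BJ)/def2-SVP in the gas phase that comes to 19.9 kcal/mol.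

The starting point of the count can change as well. Take the complex as the start, and the same saddle point shows a barrier in electronic energy above the complex of the two partners at ωB97M-V/def2-TZVP//B3LYP-D3(BJ)/def2-SVP in the gas phase that comes to 9.6 kcal/mol. From that start the harmonic treatment gives a barrier in free energy (harmonic, 1 M) above the complex of the two partners at ωB97M-V/def2-TZVP//B3LYP-D3(BJ)/def2-SVP in the gas phase that comes to 14.0 kcal/mol. The Grimme treatment gives a barrier in free energy (low modes after Grimme, 1 M) above the complex of the two partners at ωB97M-V/def2-TZVP//B3LYP-D3(BJ)/def2-SVP in the gas phase that comes to 12.3 kcal/mol.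

Where does the step lead? The step gives a -43.0 kcal/mol reaction energy in electronic energy between the minima at the two ends of the path at ωB97M-V/def2-TZVP//B3LYP-D3(BJ)/def2-SVP in the gas phase. The path shows a -40.3 kcal/mol reaction energy in electronic energy between the minima at the two ends of the path at B3LYP-D3(BJ)/def2-SVP in the gas phase. The molecules show a -47.2 kcal/mol reaction energy in electronic energy between the separate, relaxed molecules of the two sides at ωB97M-V/def2-TZVP//B3LYP-D3(BJ)/def2-SVP in the gas phase. The blind forecast of -20.0 kcal/mol for the reaction energy in electronic energy between the separate, relaxed molecules of the two sides at ωB97M-V/def2-TZVP//B3LYP-D3(BJ)/def2-SVP in the gas phase lies 27.2 kcal/mol over the calculated value.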